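On seeing `Fc1ccccc1[NH2+:5][BH3-:3].COC[CH:7]=[O:1]>>Fc1ccccc1[NH:5][BH2:3].COC[CH2:7][OH:1]`, the forecaster thought of a single cyclic passage of two hydrogens. The step drawn here, read from left to right, is a transfer of two hydrogens from an amine borane to a carbonyl group. Partner A is `[BH3-:3][NH2+:5]c1ccccc1F`, which bears H3, B3, N5 and H5, and partner B is `COC[CH:7]=[O:1]`, which bears O1 and C7. In the drawing, B3 carries H3 and N5 carries H5, and N5 also bears a benzene ring with fluorine ortho to the nitrogen. C7 and O1 make up the carbonyl group, and a methoxymethyl group stands on C7. As drawn, H3-C7 and H5-O1 form, while B3-H3 and H5-N5 break.

The forecaster reasoned that H3 would leave B3 as a hydride and go to C7. It reasoned that H5 would leave N5 as a proton and go to O1. The forecaster thought that the electrophilic carbon and the basic oxygen were polarised in the right sense, and it argued that the two transfers would assist one another. The forecaster judged that the fluorinated ring would make H5 easier to hand over, but it thought that the same ring would make H3 a little less willing to leave. The forecaster expected the alkoxy group to activate C7 slightly toward the hydride. From these points it concluded that the barrier above the encounter complex would lie somewhat below that of an unsubstituted amine borane with an aliphatic aldehyde.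

The forecaster reasoned that the hydride transfer would be the more advanced event. It argued that attack at C7 would drive the reaction and that the proton transfer would trail until O1 had gained negative charge. It therefore expected H5-O1 to be somewhat longer than H3-C7 at the transition state. The forecaster expected a strongly exothermic step that would give a stable alcohol and a boron-nitrogen double bond. From this it inferred that the transition state should lie early on the path.

The calculation starts from the shape of the path: the path has a single stage. Unless the sentence names something else, read every energy as electronic energy at ωB97M-V/def2-TZVP on geometries from B3LYP-D3(BJ)/def2-SVP in the gas phase and every barrier as measured from the complex of the two partners. Between its two ends, the step comes out with a reaction energy of -25.0 kcal/mol at ωB97M-V/def2-TZVP//B3LYP-D3(BJ)/def2-SVP in the gas phase, in electronic energy, between the minima at the two ends of the path. How high is the pass between them? For the climb, on the geometries optimised at B3LYP-D3(BJ)/def2-SVP, the saddle point's and those of the minima on both sides, the barrier in electronic energy above the complex of the two partners in the gas phase comes to 7.8 kcal/mol at B3LYP-D3(BJ)/def2-SVP, 12.5 kcal/mol at B3LYP/6-31G(d), 10.5 kcal/mol at B3LYP-D3(BJ)/6-31G(d), 10.3 kcal/mol at M06-2X/6-31G(d) and 11.6 kcal/mol at ωB97M-V/def2-TZVP. The blind forecast of 16.0 kcal/mol for the barrier in electronic energy above the complex of the two partners at ωB97M-V/def2-TZVP//B3LYP-D3(BJ)/def2-SVP in the gas phase was 4.4 kcal/mol too high.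

Next comes the geometry of the saddle point. The optimised structure has H5-O1 at 1.37 Å at the transition state. The forecast of 1.50 Å for H5-O1 was 0.13 Å too long. The other new bond stands with H3-C7 at 1.45 Å. The forecast of 1.45 Å for H3-C7 was exactly right, which counts as a hit. The guess that H5-O1 would be longer than H3-C7 at the transition state did not hold. The path ends with H5-O1 at 0.97 Å at the product end of the path and H3-C7 at 1.11 Å. On partner A, the bond to H5 opens the path with H5-N5 at 1.03 Å at the reactant end of the path and reaches H5-N5 at 1.15 Å at the transition state. The bond to H3 opens with B3-H3 at 1.22 Å at the reactant end of the path and reaches B3-H3 at 1.35 Å at the transition state.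

What of the electrons? Here the charges are IAO charges and the bond orders are of Wiberg's kind, in the IAO basis, at B3LYP-D3(BJ)/def2-SVP. At boron the calculation pairs B3 with a charge of -0.34 e at the reactant end of the path with B3 with a charge of -0.18 e at the transition state. At the carbonyl oxygen it pairs O1 with a charge of -0.38 e at the reactant end of the path with O1 with a charge of -0.52 e at the transition state. Between the molecules, partner A has given up 0.22 e of charge at the transition state, and partner B has taken up 0.22 e of charge at the transition state.

The bond orders come next. The bond order of H3-C7 at the transition state, 0.37, is larger than that of H5-O1, 0.29. The bond order of H5-N5 at the transition state, 0.58, and that of B3-H3, 0.56, are about the same. The computed orders also include a bond order of 1.42 for C7-O1 at the transition state and a bond order of 0.87 for B3-N5.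

How far has each bond come? For H5, H5-O1 has made 28% of its change in bond order, and H5-N5 has made 29% of its change in bond order. For H3, H3-C7 has made 39% of its change in bond order, and B3-H3 has made 42% of its change in bond order. At the transition state, H5-N5 and H5-O1 are about equally far along, and at the transition state, B3-H3 and H3-C7 are about equally far along. The four forming and breaking bonds have made 35% of their change in bond order on average at the transition state. The blind forecast that the transition state would be early holds: the transition state is early.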